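`CO[C:6]1=[C:4](C=O)[C@H:7]2CC[C@@H:8]1[C:3]2=[O:2]`

Two bonds have to break in this step, C7-C3 and C8-C3, and you can find both in the drawing: `CO[C:6]1=[C:4](C=O)[C@H:7]2CC[C@@H:8]1[C:3]2=[O:2]>>CO[C:6]1=[CH:8]CC[CH:7]=[C:4]1C=O.[C-:3]#[O+:2]`. What forms? No bond appears between atoms that were apart: every other change is a change of order on a bond that is already there.

Take the left side of the reaction. C3 is a carbonyl carbon with O2 on it, and its two other bonds go to C7 and C8. What are those two atoms? They are the bridgeheads, and they are linked in two further ways: through two methylene carbons on one side, and through C4 and C6 on the other. Count C7, C4, C6, C8 and the two methylene carbons and you have a six-membered ring, with C3 as a one-carbon bridge across it. C4 carries the aldehyde group, C6 carries the methoxy group, and C4-C6 is the one carbon-carbon double bond drawn in the reactant.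

What happens when the bridge goes? Cut C7-C3 and C8-C3, and C3 leaves with O2 as carbon monoxide, the second product, while the six-membered ring stays behind. Now read the right side. C7-C4 rises to a double bond. C6-C8 rises to a double bond. C4-C6 drops to a single bond. C3-O2 rises to a triple bond. The ring product is a cyclohexadiene, its two double bonds joined through C4-C6, with the aldehyde group still on C4 and the methoxy group still on C6. The two methylene carbons stand in none of these changes.

How high is the saddle point on this path? No structure was relaxed in a solvent: each number there rests on single points at the gas-phase geometries and is set against the gas phase; energies are electronic, at B3LYP-D3(BJ)/def2-SVP, the barrier counted from the minimum at the reactant end of the path; 0.5 kcal/mol or less counts as about the same. For this departure of carbon monoxide the calculation gives a barrier of 34.5 kcal/mol in the gas phase. In acetonitrile the conductor-like model raises the barrier by 3.3 kcal/mol and SMD raises it by 4.1 kcal/mol. In toluene the conductor-like model raises the barrier by 1.8 kcal/mol and SMD raises it by 2.6 kcal/mol. In the conductor-like model the barrier comes out 1.5 kcal/mol higher in acetonitrile than in toluene. The charges are IAO charges. The labelled atoms are C3 and O2 of the bridging carbonyl group, the bridgeheads C7 and C8, and C4 and C6 of the drawn double bond; at them C7-C3 and C8-C3 break, C7-C4 and C6-C8 rise to double bonds, C4-C6 drops to a single bond and C3-O2 rises to a triple bond. Signs aside, the labelled atoms bear 0.43 e less charge at the transition state than at the reactant end of the path. Of every 100 steps computed alike whose labelled atoms bear over 0.10 e less charge, signs aside, at the transition state, acetonitrile in the conductor-like model lowers the barrier in 31, leaves it about the same in 36 and raises it in 33: this step is one of the 33 with the higher barrier; in SMD acetonitrile raises this step's barrier.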